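Begin with what sits on the reacting atoms in `COC(=O)C[N:6]=[C:5]=[N:3]C.C[C:10](=[O:2])[OH:9]>>COC(=O)C[NH:6]/[C:5](=[N:3]/C)[O:2][C:10](C)=[O:9]`. In the carbodiimide `C[N:3]=[C:5]=[N:6]CC(=O)OC`, C5 is the central carbon between N3 and N6. N3 carries a methyl group, and N6 carries a methylene group joined to the ester group. In the acid `C[C:10](=[O:2])[OH:9]`, C10 bears a methyl group, O2 is the carbonyl oxygen and O9 holds H9. As drawn, two bonds form, N6-H9 and C5-O2, and one breaks, O9-H9. In the product N6-C5 drops to a single bond, O2-C10 drops to a single bond and C10-O9 rises to a double bond.

The step drawn here, read from left to right, is an addition of a carboxylic acid to a carbodiimide over a ring of six, giving the O-acylisourea.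

The forecaster reasoned that C5 would be strongly electrophilic between its two nitrogens. It expected O2 to attack C5 while H9 passed to N6. The forecaster pictured H9, O9, C10, O2, C5 and N6 as a cyclic arrangement of six atoms moving in one smooth motion. The forecaster argued that the acid would serve as nucleophile and proton donor at once. It assumed that the carbodiimide would need little distortion before O2 reached C5. The forecaster reasoned that a cumulated double bond would give way to a carbon-oxygen single bond and a new bond to hydrogen. It expected the product to keep conjugation through the remaining carbon-nitrogen double bond, the nitrogen lone pair and the ester oxygen. The forecaster judged that the step should be clearly downhill.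

How high is the climb? What follows is electronic energy at ωB97M-V/def2-TZVP on geometries from B3LYP-D3(BJ)/def2-SVP in the gas phase wherever nothing else is named, with each barrier counted from the separated molecules. The calculation finds a barrier in electronic energy above the separated molecules at ωB97M-V/def2-TZVP//B3LYP-D3(BJ)/def2-SVP in the gas phase that comes to 8.3 kcal/mol. On that height, the blind forecast of 12.0 kcal/mol for the barrier in electronic energy above the separated molecules at ωB97M-V/def2-TZVP//B3LYP-D3(BJ)/def2-SVP in the gas phase came out 3.7 kcal/mol too high.

The same saddle point can be priced in other kinds of energy. Next comes a barrier in electronic energy with zero-point energy above the separated molecules at ωB97M-V/def2-TZVP//B3LYP-D3(BJ)/def2-SVP in the gas phase that comes to 7.2 kcal/mol. The enthalpy of activation is the difference in heat content between the transition state and its starting point. For this step the enthalpy version is a barrier in enthalpy above the separated molecules at ωB97M-V/def2-TZVP//B3LYP-D3(BJ)/def2-SVP in the gas phase that comes to 6.8 kcal/mol. Free energy brings a barrier in free energy (harmonic, 1 atm) above the separated molecules at ωB97M-V/def2-TZVP//B3LYP-D3(BJ)/def2-SVP in the gas phase that comes to 19.3 kcal/mol. A different handling of the low modes gives a barrier in free energy (low modes after Grimme, 1 atm) above the separated molecules at ωB97M-V/def2-TZVP//B3LYP-D3(BJ)/def2-SVP in the gas phase that comes to 20.2 kcal/mol. The standard state is the remaining choice, and it gives a barrier in free energy (harmonic, 1 M) above the separated molecules at ωB97M-V/def2-TZVP//B3LYP-D3(BJ)/def2-SVP in the gas phase that comes to 17.4 kcal/mol and a barrier in free energy (low modes after Grimme, 1 M) above the separated molecules at ωB97M-V/def2-TZVP//B3LYP-D3(BJ)/def2-SVP in the gas phase that comes to 18.3 kcal/mol.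

From where is the climb counted? The saddle point also stands at a barrier in electronic energy above the complex of the two partners at ωB97M-V/def2-TZVP//B3LYP-D3(BJ)/def2-SVP in the gas phase that comes to 18.1 kcal/mol. On the same zero, free energy has a barrier in free energy (low modes after Grimme, 1 M) above the complex of the two partners at ωB97M-V/def2-TZVP//B3LYP-D3(BJ)/def2-SVP in the gas phase that comes to 17.0 kcal/mol. The distance between the two zeros has its own figure. Counted from the complex of the two partners the barrier in electronic energy at B3LYP-D3(BJ)/def2-SVP in the gas phase is 14.0 kcal/mol higher than counted from the separated molecules. The depth of the complex is no sharp number here: in a double-zeta basis close partners borrow each other's basis functions, and that lowers both the complex and the transition state by a few kcal/mol against the separated molecules.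

Now for where the step leads. The path ends at a reaction energy of -8.7 kcal/mol in electronic energy between the minima at the two ends of the path at ωB97M-V/def2-TZVP//B3LYP-D3(BJ)/def2-SVP in the gas phase. The geometry method has a reaction energy of -7.0 kcal/mol in electronic energy between the minima at the two ends of the path at B3LYP-D3(BJ)/def2-SVP in the gas phase. The relaxed molecules give a reaction energy of -18.5 kcal/mol in electronic energy between the separate, relaxed molecules of the two sides at ωB97M-V/def2-TZVP//B3LYP-D3(BJ)/def2-SVP in the gas phase. The blind forecast of -16.0 kcal/mol for the reaction energy in electronic energy between the separate, relaxed molecules of the two sides at ωB97M-V/def2-TZVP//B3LYP-D3(BJ)/def2-SVP in the gas phase came out 2.5 kcal/mol too high.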